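Two bonds have to be made or broken outright in `C[B:7](C)[CH2:3]/[CH:4]=[CH:6]\c1ccccc1>>C[B:7](C)[C@H:6](c1ccccc1)[CH:4]=[CH2:3]`: B7-C6 forms and B7-C3 breaks. The step drawn here, read from left to right, is a 1,3-borotropic shift of an allylboron compound. The reactant is a neutral open-chain molecule built on the three-carbon chain C3, C4, C6. The boron atom B7 carries two methyl groups, and its remaining bond goes to the methylene carbon C3. C3 bears two hydrogens and is joined by a single bond to C4. C4 bears one hydrogen and is joined by a double bond to C6. C6 bears one hydrogen and a phenyl ring. The double bond is drawn cis, with C3 and the phenyl ring on the same side. No atom in either structure carries a formal charge, and the reactant has no stereocentre. Neither the two methyl groups on B7 nor the phenyl ring on C6 changes its point of attachment, and no ring opens or closes. In the same step, C3-C4 rises to a double bond and C4-C6 drops to a single bond. Boron thus ends on the opposite terminus of the three-carbon chain, still bonded to three carbons. What is new in the product is a terminal vinyl group and a stereocentre at C6, which now bears boron, hydrogen, the phenyl ring and C4, and is drawn as one enantiomer. Reactant and product are isomers. Counted from the reactant at its lowest located minimum: electronic energies, gas phase, geometries from B3LYP-D3(BJ)/def2-SVP throughout. 16.7 kcal/mol at B3LYP-D3(BJ)/def2-SVP, 13.9 kcal/mol at ωB97M-V/def2-TZVP: this step's barrier moves by -2.8 kcal/mol between the two. Eight of ten of the 47 steps of its class computed alike show a move between -2.9 kcal/mol and -0.9 kcal/mol, with a median of -1.5 kcal/mol: this step lies inside that span. For a next step of this class computed alike: add the class's median to the barrier at B3LYP-D3(BJ)/def2-SVP and allow for 1.4 kcal/mol: so near the sum came to the barrier at ωB97M-V/def2-TZVP in eight of ten or more of these steps. Held against this step: the sum, 15.2 kcal/mol, lies 1.3 kcal/mol from the barrier at ωB97M-V/def2-TZVP, 13.9 kcal/mol: inside the allowance.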